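The forecaster could see the structures and the bonds that change. It could see no number of the calculation. I begin where it began, with the reaction as drawn: `n12c(c(C(=O)Nc3ccccc3)cn1)[n:3]cc(C(C)=O)c2C.[Br:4][CH2:5]c1ccc(cc1)F>>[n+:3]1([CH2:5]c2ccc(F)cc2)c2n(c(C)c(C(C)=O)c1)ncc2C(Nc1ccccc1)=O.[Br-:4]`.

What happens here is a halide displacement at carbon by a pyridine-type ring nitrogen.

I read the drawing first. N3 sits in a six-membered ring fused to a five-membered ring. The six-membered ring carries an acetyl group and a methyl group. The five-membered ring carries a carboxamide with a phenyl group on its nitrogen. C5 is a methylene carbon between Br4 and a para-fluorophenyl ring. N3-C5 forms. C5-Br4 breaks. Two neutral molecules give a cation and a bromide ion.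

Now the forecaster's reasoning. The forecaster reasoned that N3 would be a poor nucleophile. It thought the acetyl group and the fused azole would leave the ring electron-poor. It expected the neighbouring carboxamide to hinder the approach to N3. It expected the aryl ring beside C5 to help somewhat. The forecaster reasoned that the separating charges would have to be paid for by attraction within the forming ion pair. It reasoned that joining two molecules would add a further free energy cost. It guessed one number for the barrier.

The geometry came next for the forecaster. The forecaster expected C5-Br4 to be strongly stretched at the saddle point. The forecaster reasoned that N3-C5 should be somewhat longer than in a methyl analogue, because the benzylic centre would be loose and N3 hindered. It guessed one length for each bond.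

I turn to the calculation now.

OrbMol v2 (a neural network potential) yielded both energies and geometries. Counting starts at the separated molecules, in gas-phase free energy (298 K, 1 atm, Grimme's treatment of low modes), unless said otherwise.

I take the barrier first. The calculation arrives at a barrier that comes to 48.9 kcal/mol. The blind guess of 33.0 kcal/mol for the barrier was 15.9 kcal/mol too low. A single initial conformer stands behind the barrier.

I go on to the two bonds. The charges and the Wiberg bond orders are those of GFN2-xTB.

The forming bond is my next question. Its reference is an N3-C5 distance of 1.48 Å in the path's last minimum. Then comes a bond order of 0.42 for N3-C5 at the transition state, beside an N3-C5 distance of 1.90 Å in the transition state. The forecast of 2.05 Å for N3-C5 lay 0.15 Å too long.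

The breaking bond remains. Its reference is a C5-Br4 distance of 1.96 Å at the reactant end. Next comes a bond order of 0.37 for C5-Br4 at the saddle point, beside C5-Br4 at 2.67 Å at the saddle. The guess of 2.50 Å for C5-Br4 proved 0.17 Å too short. The potential was trained to match ωB97M-V in def2-TZVPD.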